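`CC(C)[C@@:5]1(C(F)(F)F)[CH2:6][C:1](=O)[O:3]1`

Which bonds have to be made and broken among C1, O3, C5 and C6 in `CC(C)[C@@:5]1(C(F)(F)F)[CH2:6][C:1](=O)[O:3]1>>CC(C)[C:5](C(F)(F)F)=[O:3].O=[C:1]=[CH2:6]`? As drawn, from left to right, this step is a [2+2] cycloreversion of a beta-lactone to a ketene and a carbonyl compound. Read the left side with me. You have a beta-lactone, and its ring has four members. Walk round it and you meet C5, then C6, the methylene carbon with its two hydrogens, then C1, then O3, and O3 is bonded back to C5. What does C1 carry? It carries a carbonyl oxygen outside the ring, and O3 is the ring oxygen, singly bonded to both of its neighbours. And C5? It has no hydrogen: it bears an isopropyl group and a trifluoromethyl group beside its ring bonds to C6 and O3, and it is a stereocentre as drawn.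

Now the changes. C6-C5 breaks, and O3-C1 breaks. These two bonds stand on opposite edges of the ring. What is made? No two atoms that were apart become bonded here: C6-C1 rises to a double bond, and C5-O3 rises to a double bond. All four ring bonds are on your list, then, while the isopropyl and trifluoromethyl groups have no bond on it.

What do you have on the right? There are two molecules and no ring. C5 bears its two groups and a double bond to O3, in a ketone with no stereocentre. C6 and C1 make up the ketene, where C6 has its two hydrogens and C1 has double bonds on both sides.

Counted from the reactant at its lowest located minimum: electronic energies, gas phase, geometries from B3LYP-D3(BJ)/def2-SVP throughout. 55.0 kcal/mol at B3LYP-D3(BJ)/def2-SVP, 51.8 kcal/mol at B3LYP-D3(BJ)/def2-TZVP: this step's barrier moves by -3.2 kcal/mol between the two. The 161 steps of its class computed alike show -2.7 kcal/mol in the median for that change, eight of ten between -3.6 kcal/mol and -2.3 kcal/mol: this step lies inside that span. For a next step of this class computed alike: add the class's median to the barrier at B3LYP-D3(BJ)/def2-SVP and allow for 0.9 kcal/mol: so near the sum came to the barrier at B3LYP-D3(BJ)/def2-TZVP in eight of ten or more of these steps. Tried on this step: 52.3 kcal/mol expected, 51.8 kcal/mol found at B3LYP-D3(BJ)/def2-TZVP: off by 0.5 kcal/mol, inside the allowance.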